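Look at the reaction on the board with me: `CCOc1cccc[n:2]1.C[CH:7](C)[Br:4]>>CCOc1cccc[n+:2]1[CH:7](C)C.[Br-:4]`. The forecaster thought at once of the ring nitrogen: N2 would attack C7 from the side opposite Br4.

The step drawn here, read from left to right, is a Menshutkin-type alkylation of an azine at nitrogen by an alkyl halide.

Before we go further, let us name the two molecules: partner A is `CCOc1cccc[n:2]1`, which bears N2, and partner B is `C[CH:7](C)[Br:4]`, which bears Br4 and C7.

Now read the drawing the way you would at your desk, with no computer at hand. The ring of partner A has six atoms. An ethoxy group stands on the ring carbon next to N2. In partner B, C7 carries two methyl groups and Br4. What changes? N2-C7 forms and C7-Br4 breaks: one bond made, one bond lost. In the product N2 carries a formal positive charge and Br4 stands alone as an anion.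

What would all that mean for the height of the climb? The forecaster reasoned that the two methyl groups on C7 would get in the way of the incoming nitrogen. It also argued that the ethoxy group beside N2 would weaken that nitrogen as an attacker of a branched carbon. From these two worries the forecaster concluded that the barrier should stand above that of a plain ring nitrogen attacking an unbranched halide.

And the look of the transition state? The forecaster expected it to lie on the late side, since the products would be a separated ion pair and the new bond would go to a branched carbon. It pictured C7-Br4 stretched well past its normal length and N2-C7 fairly well formed though still long. The forecaster guessed a figure for each of the two bonds and one for the barrier.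

Now open the calculation, and keep those guesses in mind as we walk along the path. What kind of path is it? The path has a single stage.

Take the bond that breaks. You start from C7-Br4 measuring 2.03 Å at the reactant end of the path. Next comes C7-Br4 measuring 2.67 Å at the transition state. The forecast of 2.50 Å for C7-Br4 came out 0.17 Å too short.

Turn to the bond that forms, where the target is N2-C7 measuring 1.51 Å at the product end of the path. Next comes N2-C7 measuring 2.39 Å at the transition state. The forecast of 2.10 Å for N2-C7 came out 0.29 Å too short.

What angle do the three reacting atoms make? The optimised structure has an angle N2-C7-Br4 of 152° at the transition state.

Lengths alone leave you asking how far each bond has come. The bond orders are of Wiberg's kind, in the IAO basis and the charges are IAO charges, at B3LYP-D3(BJ)/ma-def2-SVP (with p functions on hydrogen). The two bonds stand at a bond order of 0.21 for N2-C7 at the transition state and a bond order of 0.36 for C7-Br4. N2-C7 stands at 23% of its change in bond order, and C7-Br4 stands at 61% of its change in bond order. The two forming and breaking bonds have made 42% of their change in bond order on average, with a synchronicity of 0.55 at the transition state. The blind forecast that the transition state would be late does not hold: this is a central transition state. Along the path N2-C7 lags behind C7-Br4.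

Where does the charge sit along the way? On the departing atom you see a charge of -0.19 e on Br4 at the reactant end of the path, then a charge of -0.72 e on Br4 at the transition state. The attacking atom shows a charge of -0.35 e on N2 at the reactant end of the path, then a charge of -0.27 e on N2 at the transition state. The carbon between them shows a charge of -0.06 e on C7 at the reactant end of the path, then a charge of 0.14 e on C7 at the transition state.

Now for the energies, and first the convention they follow: barriers are counted from the complex of the two partners; unless something else is named they are given in electronic energy, in a conductor-like polarizable continuum model of acetonitrile, at ωB97M-V/def2-TZVP//B3LYP-D3(BJ)/ma-def2-SVP (with p functions on hydrogen); the geometries were optimised in that medium too.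

How do the frontier orbitals of the two partners line up? The gap from the HOMO of partner B to the LUMO of partner A at B3LYP-D3(BJ)/ma-def2-SVP (with p functions on hydrogen), 6.6 eV, is larger than the gap from the HOMO of partner A to the LUMO of partner B at B3LYP-D3(BJ)/ma-def2-SVP (with p functions on hydrogen), 6.1 eV.

Who pays for the climb? The electronic distortion energy of partner B at B3LYP-D3(BJ)/ma-def2-SVP (with p functions on hydrogen) in a conductor-like polarizable continuum model of acetonitrile, 19.7 kcal/mol, is larger than that of partner A, 2.0 kcal/mol. Now put the whole account on the board: the 2.0 kcal/mol of electronic energy to distort partner A, the 19.7 kcal/mol of electronic energy to distort partner B and the electronic interaction energy of -8.3 kcal/mol between them add up to the barrier of 13.4 kcal/mol in electronic energy above the separated molecules at B3LYP-D3(BJ)/ma-def2-SVP (with p functions on hydrogen) in a conductor-like polarizable continuum model of acetonitrile.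

What does the step yield overall? The two ends of the path differ by a reaction energy of -15.5 kcal/mol in electronic energy between the minima at the two ends of the path at ωB97M-V/def2-TZVP//B3LYP-D3(BJ)/ma-def2-SVP (with p functions on hydrogen) in a conductor-like polarizable continuum model of acetonitrile.

One question remains, the one the forecaster began with: how high is the climb? The calculation gives a barrier of 22.4 kcal/mol in electronic energy above the complex of the two partners at ωB97M-V/def2-TZVP//B3LYP-D3(BJ)/ma-def2-SVP (with p functions on hydrogen) in a conductor-like polarizable continuum model of acetonitrile. The blind forecast of 28.0 kcal/mol for the barrier in electronic energy above the complex of the two partners at ωB97M-V/def2-TZVP//B3LYP-D3(BJ)/ma-def2-SVP (with p functions on hydrogen) in a conductor-like polarizable continuum model of acetonitrile came out 5.6 kcal/mol too high.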